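What can be read off the drawings before any energy is asked for? Both members are six-membered lactones: `CO[C:9]1=[C:3](O[Si](C)(C)C)[CH2:4][C:7](=O)[O:1][CH2:2]1` is the trimethylsiloxy member and `CC[C:3]1=[C:9](OC)[CH2:2][O:1][C:7](=O)[CH2:4]1` is the ethyl member. Both carry a methoxy group on C9, and C9 is doubly bonded to C3 in the ring. The one change sits on C3, which bears trimethylsiloxy in one member and ethyl in the other. It therefore sits on a reacting atom. Two bonds break, C4-C7 and C2-O1, and carbon dioxide leaves. C3 is also bonded to C4, and C4-C3 rises to a double bond, as do C9-C2 and C7-O1, while C3-C9 drops to a single bond. The products beside carbon dioxide are the dienes `C=C(OC)C(=C)O[Si](C)(C)C` and `C=C(CC)C(=C)OC`.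

What would one make of this change from the structures alone? The forecaster reasoned that an oxygen on C3 would donate into the forming double bond more effectively than an alkyl group, and that the silicon would make it a more willing donor. The forecaster argued that two oxygen groups on one ring double bond would push the reactant up in energy. The forecaster concluded that the trimethylsiloxy member should have the lower barrier. The forecaster guessed a size for the gap between the two members.

Barriers are counted from the reactant at its lowest located minimum; unless something else is named they are given in electronic energy, in the gas phase, at ωB97M-V/def2-TZVP//B3LYP-D3(BJ)/def2-SVP. The blind forecast that the trimethylsiloxy member would have the lower barrier holds: the barrier in electronic energy above the reactant at its lowest located minimum at ωB97M-V/def2-TZVP//B3LYP-D3(BJ)/def2-SVP in the gas phase for the ethyl member, 42.6 kcal/mol, is higher than that for the trimethylsiloxy member, 36.6 kcal/mol. On the size of the gap, the blind forecast of 2.0 kcal/mol for the gap by which the trimethylsiloxy member would lie below the other, both barriers taken in electronic energy above the reactant at its lowest located minimum at ωB97M-V/def2-TZVP//B3LYP-D3(BJ)/def2-SVP in the gas phase, came out 4.0 kcal/mol too small. Stated from one member to the other, the barrier in electronic energy above the reactant at its lowest located minimum at ωB97M-V/def2-TZVP//B3LYP-D3(BJ)/def2-SVP in the gas phase of the ethyl member lies 6.0 kcal/mol above that of the trimethylsiloxy member.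

What has to be known next is how far the breaking bonds have come at each saddle point. The bond orders are of Wiberg's kind, in the IAO basis and the charges are IAO charges, at B3LYP-D3(BJ)/def2-SVP. The two members are about the same in the mean share of their change in bond order that the two breaking bonds have made, the charge on C2 and the charge on C7, all at the transition state. Taken member by member, C2-O1 is further along than C4-C7 at the transition state of the trimethylsiloxy member, and C2-O1 is further along than C4-C7 at the transition state of the ethyl member. How evenly do the bonds change? The synchronicity at the transition state of the trimethylsiloxy member, 0.48, is smaller than that at the transition state of the ethyl member, 0.58. Where on the path does the saddle point stand? The transition state is central in both members.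

What of the atoms that part? The charge on O1 at the transition state of the trimethylsiloxy member, -0.47 e, is more negative than that at the transition state of the ethyl member, -0.44 e. C4, the atom next to the changed group, shows a charge of -0.33 e on C4 at the transition state of the trimethylsiloxy member, beside a charge of -0.31 e on C4 at the transition state of the ethyl member.

Where does the step end? The reaction energy in electronic energy between the separate, relaxed molecules of the two sides at ωB97M-V/def2-TZVP//B3LYP-D3(BJ)/def2-SVP in the gas phase for the trimethylsiloxy member, -3.7 kcal/mol, is lower than that for the ethyl member, -2.3 kcal/mol.

How far does the effect hang on the level? The barrier in electronic energy above the reactant at its lowest located minimum at B3LYP-D3(BJ)/def2-SVP in the gas phase for the ethyl member, 36.4 kcal/mol, is higher than that for the trimethylsiloxy member, 30.8 kcal/mol.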